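`CC(=O)[C:10]1=[CH:6][C@@H:2]2[CH:5]=[C:4](C(F)(F)F)[C@H:7]1[C:3](=O)[O:11]2`

An acetyl group sits on C10 and a trifluoromethyl group on C4 in the reactant of `CC(=O)[C:10]1=[CH:6][C@@H:2]2[CH:5]=[C:4](C(F)(F)F)[C@H:7]1[C:3](=O)[O:11]2>>O=[C:3]=[O:11].CC(=O)[c:10]1[cH:7][c:4](C(F)(F)F)[cH:5][cH:2][cH:6]1`, and both of these carbons are bonded to the bridgehead C7. The step drawn here, read from left to right, is a retro-Diels-Alder loss of carbon dioxide from the bicyclic adduct of a 2-pyrone and an alkyne.

The reactant carries no formal charge and has two bridgeheads, C7 and C2, each with one hydrogen. Three bridges run between them. One bridge is C10 and C6, joined by a double bond: C10 is bonded to C7, C6 is bonded to C2, and C6 has one hydrogen. The second bridge is C4 and C5, also joined by a double bond: C4 is bonded to C7, C5 is bonded to C2, and C5 has one hydrogen. The third bridge is the lactone: C3 carries a carbonyl oxygen and is bonded to C7, and the ring oxygen O11 links C3 to C2. The two carbon bridges and the bridgeheads make up a six-membered carbocycle of C2, C6, C10, C7, C4 and C5, with two double bonds in it.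

Two bonds break, C7-C3 and C2-O11, and these are the two bonds that tie the lactone bridge to the bridgeheads. No bond forms between atoms that were apart in the reactant. O11-C3 rises to a double bond, and C3 then bears two doubly bonded oxygens in `O=C=O`. In the carbocycle, the single bonds C7-C4, C7-C10, C5-C2 and C2-C6 gain double-bond character, while the double bonds C4-C5 and C10-C6 give up double-bond character.

What is new in `CC(=O)[c:10]1[cH:6][cH:2][cH:5][c:4](C(F)(F)F)[cH:7]1` is the benzene ring: C2 and C7 are ring carbons that keep their hydrogen, and the acetyl group on C10 and the trifluoromethyl group on C4 stand meta to each other, with C7 between them.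

Counted from the reactant at its lowest located minimum; in this class one molecule passes through the saddle point; all at B3LYP-D3(BJ)/def2-SVP, geometries and harmonic frequencies too, as an ideal gas at 298.15 K and 1 atm. From electronic to Gibbs free energy a barrier adds three changes: zero-point energy, thermal enthalpy, and entropy times minus the temperature. The barrier goes from 15.0 kcal/mol in electronic energy to 13.1 kcal/mol in free energy: by -1.9 kcal/mol. One molecule keeps its translation and nearly all its rotation: the entropy term alone comes to -0.3 kcal/mol. 163 reactions counted for the class: a median correction of -1.9 kcal/mol, four in five between -2.2 kcal/mol and -1.5 kcal/mol; here it lies inside that range. Taking 1.9 kcal/mol off the electronic barrier of each of these reactions gave the one in free energy to within 0.4 kcal/mol in at least four cases in five: the margin to keep. Here: 15.0 kcal/mol less 1.9 kcal/mol leaves 13.1 kcal/mol, against 13.1 kcal/mol computed: 0.0 kcal/mol apart, inside the margin.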